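`C[C:7]1=[CH:2][S:5][C@H:1]1C1OCCO1`

Which bonds have to be made and broken among S5, C1, C2 and C7 in `C[C:7]1=[CH:2][S:5][C@H:1]1C1OCCO1>>C/[C:7]([CH:2]=[S:5])=[CH:1]\C1OCCO1`, and what stands on each side of that arrow?

The step drawn here, read from left to right, is a four-electron ring opening of a 2H-thiete.

Let us take the bonds one at a time, with the drawing in front of us. S5-C1 breaks. S5-C2 rises to a double bond. C7-C1 rises to a double bond. C2-C7 drops to a single bond. No two atoms that stand unbonded in the reactant are bonded in the product.

The reactant is a four-membered ring of one sulfur and three carbons, running C1, S5, C2, C7. The product is an open chain, a thioaldehyde, with S5 as its terminal atom.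

Now look at what the reacting atoms carry. C7 bears a methyl group and C2 a hydrogen. C1 bears a hydrogen and a dioxolane ring, attached through the ring carbon that stands between its two oxygens. S5 bears no substituent. In the reactant C1 is a stereocentre, with its configuration drawn. In the product C1 is a doubly bonded carbon, and the methyl group and the dioxolane ring are drawn cis across C7-C1.

Reaction energies are differences between the reactant and the product, each at its lowest located minimum; the energies are electronic, in the gas phase; the two levels differ in how the energy is computed, not in the structures: the geometries are those of B3LYP-D3(BJ)/def2-SVP. This step's reaction energy is -0.2 kcal/mol at M06-2X/def2-TZVP and 1.2 kcal/mol at ωB97M-V/def2-TZVP; the shift is +1.4 kcal/mol; the reaction energy's sign turns between the two levels. Over 106 counted steps of this class, the median shift is +1.4 kcal/mol and eight of ten fall between +0.6 kcal/mol and +2.1 kcal/mol; this step is among those counted and lies inside that span. As to a further step of the class, the class's rule gives that step's reaction energy at ωB97M-V/def2-TZVP as the one at M06-2X/def2-TZVP plus 1.4 kcal/mol, allowing 0.8 kcal/mol, that span's farthest reach from its median; that margin is on the change of level alone; the margin, 0.8 kcal/mol, is more than half of the median's 1.4 kcal/mol: the rule tells which way the reaction energy shifts rather than by how much. On this step -0.2 kcal/mol plus 1.4 kcal/mol gives 1.2 kcal/mol, which is the value computed at ωB97M-V/def2-TZVP to the tenth; without the median shift the two values lie 1.4 kcal/mol apart.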